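Which groups sit on or next to the reacting atoms? The drawing of the step carries them: `CS[C:4](=[S:8])[O:5][C@@H:1](CC#N)[CH3:6]>>CS[C:4]([SH:8])=[O:5].N#CC[CH:1]=[CH2:6]`.

The step drawn here, read from left to right, is a Chugaev elimination.

What is the molecule on the left? In `CS[C:4](=[S:8])[O:5][C@H:1]([CH3:6])CC#N`, the thiocarbonyl carbon C4 is double-bonded to S8 and carries a methylsulfanyl group and O5. O5 links C4 to C1. C1 is a stereocentre as drawn, with one hydrogen, a cyanomethyl group and the methyl carbon C6 on it. H6 is one of the three hydrogens of C6. The drawn chain runs from S8 through C4, O5 and C1 to C6, which holds H6.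

What stands on the right? There are two molecules. In `CS[C:4](=[O:5])[SH:8]`, C4 bears the methylsulfanyl group, O5 is a doubly bonded oxygen, and S8 carries the former H6. `[CH2:6]=[CH:1]CC#N` is an alkene with the cyanomethyl group on C1 and C6 as its methylene end.

Which bonds differ between the two sides? H6-S8 is the new bond, as H6 passes from C6 to S8. H6-C6 and C1-O5 are gone. C6-C1 rises to a double bond, O5-C4 rises to a double bond, and C4-S8 drops to a single bond.

Reaction energies are differences between the separate, relaxed molecules of the two sides; one set of geometries, optimised at B3LYP-D3(BJ)/def2-SVP, serves both levels; the comparison is of electronic energies in the gas phase.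

The reaction energy of this step is 18.7 kcal/mol at B3LYP-D3(BJ)/def2-SVP, 13.0 kcal/mol at B3LYP-D3(BJ)/def2-TZVP: a shift of -5.7 kcal/mol.

Over 148 counted steps of this class, the same change of level shifts the reaction energy by -5.9 kcal/mol in the median, by -7.3 kcal/mol to -5.0 kcal/mol in eight of ten; among those counted, this step lies inside that span.

For a further step in this class, take 5.9 kcal/mol off its reaction energy at B3LYP-D3(BJ)/def2-SVP to estimate the one at B3LYP-D3(BJ)/def2-TZVP, give or take 1.4 kcal/mol, that span's farthest reach from its median; it is the shift's spread that the margin measures: how near either level comes to the true value is another matter.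

For this step the rule yields 18.7 kcal/mol less 5.9 kcal/mol, that is 12.8 kcal/mol, against 13.0 kcal/mol at B3LYP-D3(BJ)/def2-TZVP; the two values lie 0.2 kcal/mol apart, inside the margin.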